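`F[C:3]F.C[Si](C)(C)[CH:1]=[C:6](C)C`

How high is the barrier when this carbene adds to this alkene, and where on the path does the transition state lie?

Good question, and the drawing is the place to start. C3 is the carbene carbon: it carries two fluorine atoms and has no other neighbour. C1 and C6 are the two carbons of the double bond. C1 bears one hydrogen and a trimethylsilyl group, so silicon sits directly on a reacting atom, with three methyl groups of its own. C6 bears two methyl groups and no hydrogen. The two ends of the double bond thus carry different groups. Written out with its labels, the step is `F[C:3]F.C[Si](C)(C)[CH:1]=[C:6](C)C>>C[Si](C)(C)[C@@H:1]1[C:3](F)(F)[C:6]1(C)C`.

As drawn, from left to right, this step is an addition of a singlet carbene to an alkene (cyclopropanation).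

Now compare the two sides of the drawing. C3-C6 forms and C3-C1 forms, so two bonds form in this step, and C1, C3 and C6 close a three-membered ring. C6-C1 drops to a single bond. Every group keeps its place: the two fluorine atoms stay on C3, the silyl group and the hydrogen stay on C1, and the two methyl groups stay on C6. Nothing breaks away from either partner, and every atom of both reactants ends up in the one product.

To walk along the path we need numbers, and two conventions come with them. The setting, unless another is named: electronic energy, B3LYP-D3(BJ)/def2-SVP, the gas phase, with a barrier measured from the complex of the two partners. The bond orders are of Wiberg's kind, in the IAO basis.

Take C3 and its distances to C6 and C1. 25% of the way along the stretch of the path in which the bonds change, the electronic energy at B3LYP-D3(BJ)/def2-SVP in the gas phase lies 2.0 kcal/mol above the complex of the two partners; C3-C6 measures 2.71 Å (bond order 0.18), C3-C1 measures 2.24 Å (0.26).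

Where does the transition state lie? The transition state is reached at 42% of the stretch of the path in which the bonds change.

How high is the barrier? The calculation gives a barrier of 3.3 kcal/mol above the complex of the two partners, in electronic energy at B3LYP-D3(BJ)/def2-SVP in the gas phase. Beside it stands a barrier of 8.5 kcal/mol above the complex of the two partners, in electronic energy at ωB97M-V/def2-TZVP//B3LYP-D3(BJ)/def2-SVP in the gas phase.

How far have the two forming bonds come, in bond order, at the transition state? The two forming bonds have made 38% of their change in bond order at the transition state, on average: by that measure (under 40% early, over 60% late) it is early; where it lies on the way, in per cent of the stretch, is another measure. Along the path the bonds change in one stage.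

Turn to C3-C6 and C3-C1 again. 77% of the way along the stretch of the path in which the bonds change, the electronic energy at B3LYP-D3(BJ)/def2-SVP in the gas phase lies 3.4 kcal/mol below the complex of the two partners; C3-C6 measures 2.11 Å (bond order 0.64), C3-C1 measures 1.51 Å (0.96).

The point at 77% of that stretch is not the path's end: its energy stands 47.8 kcal/mol above the minimum at the product end of the path. For the whole step there is a reaction energy that comes to -51.2 kcal/mol between the minima at the two ends of the path, in electronic energy at B3LYP-D3(BJ)/def2-SVP in the gas phase.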